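`C[C:8]#[N+:7][O-:6].COC[CH:1]=[CH2:3]`

I start with the ring. Five atoms take part: C1, C3, C8, N7 and O6. They come from two molecules. One is `C[C:8]#[N+:7][O-:6]`, where C8 carries a methyl group, is triply bonded to N7, and N7 holds O6 with its formal negative charge. The other is `COC[CH:1]=[CH2:3]`, where C1 bears the methoxymethyl group and C3 is the methylene end of the double bond. The product is `COC[C@H:1]1[O:6][N:7]=[C:8](C)[CH2:3]1`.

I go through the bonds one by one. C8-C3 forms. O6-C1 forms. That closes the ring. Inside the two partners, C8-N7 drops to a double bond and C3-C1 drops to a single bond. N7 stays attached to O6 in both drawings, and I leave that link alone. C1 ends with four different neighbours, so it becomes a stereocentre.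

Now my questions. Where on the path does the transition state lie? How high is it? Where does each of the two new bonds reach the midpoint of its change? Does the path have one stage or several?

I need conventions before I touch a number. For the energies, the level is B3LYP-D3(BJ)/def2-SVP in the gas phase and the energies are given in electronic energy, unless something else is named; a barrier is counted from the complex of the two partners. For the bonds, the bond orders are of Wiberg's kind, in the IAO basis.

I begin at the reactant end and look at the two gaps, from C8 to C3 and from O6 to C1. The calculation finds that at 4% of the stretch of the path in which the bonds change the electronic energy at B3LYP-D3(BJ)/def2-SVP in the gas phase is 10.6 kcal/mol above the complex of the two partners, with C8-C3 at 2.53 Å (bond order 0.07), O6-C1 at 2.61 Å (0.06).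

Next I want the top of the path. What do the two gaps look like there? Computed along the path, at 31% of that stretch the energy is 16.3 kcal/mol, with C8-C3 at 2.16 Å (bond order 0.31), O6-C1 at 2.39 Å (0.21). On the location of the saddle point, the transition state lies at 31% of the stretch of the path in which the bonds change. As a verdict on that position, judged by how far the bond changes have come, the transition state is early.

This gives me the height. The step has a barrier in electronic energy above the complex of the two partners at B3LYP-D3(BJ)/def2-SVP in the gas phase that comes to 16.3 kcal/mol. A second energy on the same geometry yields a barrier in electronic energy above the complex of the two partners at ωB97M-V/def2-TZVP//B3LYP-D3(BJ)/def2-SVP in the gas phase that comes to 19.1 kcal/mol.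

Now the midpoints of the two new bonds. I take the carbon-carbon one and note that C8-C3 reaches half of its change at 42% of the stretch of the path in which the bonds change. I take the carbon-oxygen one and note that O6-C1 reaches half of its change at 55% of that stretch.

What about the number of stages? I check whether anything interrupts the path between the two ends. In the calculation, the path has a single stage.

One look remains, at the product end. I want to see how the ring stands there, again through the same two distances and their bond orders. On that side of the path, at 76% of the stretch of the path in which the bonds change the electronic energy at B3LYP-D3(BJ)/def2-SVP in the gas phase is 10.0 kcal/mol below the complex of the two partners, with C8-C3 at 1.60 Å (bond order 0.91), O6-C1 at 1.96 Å (0.66).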